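What could the forecaster see? The drawn structures, the list of bonds that change, the method. What not? Any energy, any length, any bond order from the calculation. I start where it started.

I read the structures. Partner A is `CC1C[CH:5](C)[C:8]1=O`, which bears C5 and C8, and partner B is `O=[C:6]=[O:9]`, which bears C6 and O9. The ketone `CC1CC(C)C1=O` is a ring of four atoms, with a methyl group on each carbon next to the carbonyl carbon. The whole change is `CC1C[CH:5](C)[C:8]1=O.O=[C:6]=[O:9]>>CC1C[CH:5](C)[C:6](=O)[O:9][C:8]1=O`. C5-C8 breaks. C5-C6 forms. C8-O9 forms. The product `CC1C[CH:5](C)[C:6](=O)[O:9][C:8]1=O` is a ring of six atoms, a cyclic anhydride. At the saddle point the reacting atoms C5, C6, O9 and C8 make a ring of four atoms.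

Now the forecast. The forecaster reasoned that a sigma bond trades places with a pi bond across four centres. It expected orbital symmetry to disfavour such a swap, so the barrier should be very high. The forecaster thought the methyl group on C5 would help only a little as the ring bond stretches. It reasoned that the carbonyl oxygen on C8 would steady that carbon against the incoming oxygen. The forecaster judged the triatomic partner a poor one: its carbon should pull weakly on an alkyl carbon, its oxygen should attack weakly, and bending it should cost energy. For the geometry it expected the ring bond to be clearly stretched and the new carbon-carbon bond to be still long. Breaking and making would each stand about midway, so the forecaster concluded that the transition state would be central.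

I go to the geometry of the saddle point. It is a true one, with a single imaginary frequency of 510i cm-1. I take the new carbon-carbon bond, and the optimised structure has C5-C6 measuring 1.91 Å at the transition state. The forecast of 2.15 Å for C5-C6 came out 0.24 Å too long. For scale, I note C5-C6 measuring 1.51 Å at the product end of the path.

Next, the ring bond. It starts as C5-C8 measuring 1.53 Å at the reactant end of the path. The calculation finds C5-C8 measuring 2.17 Å at the transition state. On this bond, the forecast of 2.05 Å for C5-C8 came out 0.12 Å too short, which counts as a hit.

The third bond is the closure by oxygen, and here I read C8-O9 measuring 2.23 Å.

How high is the climb? I fix the convention: the level is ωB97M-V/def2-TZVP//B3LYP-D3(BJ)/def2-SVP in the gas phase and the energies are given in electronic energy, unless something else is named; a barrier is counted from the separated molecules. The computed result is a barrier in electronic energy above the separated molecules at ωB97M-V/def2-TZVP//B3LYP-D3(BJ)/def2-SVP in the gas phase that comes to 59.5 kcal/mol. As to the height, the blind forecast of 58.0 kcal/mol for the barrier in electronic energy above the separated molecules at ωB97M-V/def2-TZVP//B3LYP-D3(BJ)/def2-SVP in the gas phase came out 1.5 kcal/mol too low, which counts as a hit.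

How far have the bonds come at the top? I need a measure: charges are IAO charges and bond orders are Wiberg bond orders in the IAO basis, at B3LYP-D3(BJ)/def2-SVP. I go bond by bond. C5-C6 has covered 49% of the way to its product bond order at the transition state. C5-C8 has covered 71% of the way to its product bond order. C8-O9 has covered 14% of the way to its product bond order. Against the guess that breaking and making would each stand about midway, C5-C8 has come further and C8-O9 less far. I commit to one sequence statement: along the path C5-C6 changes before C8-O9. Then the mean: on average the three forming and breaking bonds stand at 45% of their change in bond order at the transition state. Where on the path the saddle point lies is my remaining question, and the blind forecast that the transition state would be central holds: this is a central transition state.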